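Let us begin with what the forecaster could see: the structures, the list of bonds that change, the level and the medium. What stayed hidden from it is every number of the calculation. We put on the board exactly what it had, the step `C[C@@H:8]1[C:5](c2ccoc2)=[CH:6][CH2:4][S:1]1(=O)=O>>C/[CH:8]=[C:5](/c1ccoc1)[CH:6]=[CH2:4].O=[S:1]=O`. The step drawn here, read from left to right, is a cheletropic loss of sulfur dioxide from a 3-sulfolene to a diene.

Let us read the left side slowly. The reactant is a five-membered ring with a sulfone group in it. Going round, we meet S1, C8, C5, C6 and C4, and C4 closes back onto S1. S1 carries its two oxygens. C8 carries the methyl group, and C5 carries the furyl group. The ring double bond lies between C5 and C6. On the right we find the open diene and sulfur dioxide. Now we can say what has to happen to the bonds. C8-S1 breaks and C4-S1 breaks. C8-C5 rises to a double bond, C6-C4 rises to a double bond, and C5-C6 drops to a single bond.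

Now we follow the thinking that starts from this drawing. The forecaster pictured both carbon-sulfur bonds stretching on the way to the transition state. The methyl group should make C8 a secondary terminus. That should leave the bond from C8 to sulfur weaker and readier to stretch. The forecaster concluded that the transition state should be asymmetric, with C8-S1 the longer of the two bonds and C4-S1 the shorter. The furyl group on C5 should extend the conjugation of the emerging diene. That extended system should ease the barrier a little. The forecaster expected the methyl and furyl groups together to trim the barrier, and it guessed a single figure on those grounds. Both bonds should be lengthened at the transition state and still unbroken. The diene should be only partly developed there. The forecaster judged that this mix would mean a central transition state.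

Now we turn to the calculation. What follows is electronic energy at ωB97M-V/def2-TZVP on geometries from B3LYP-D3(BJ)/def2-SVP in the gas phase wherever nothing else is named, with each barrier counted from the reactant at its lowest located minimum. We begin with the two ends of the step, where the calculation has a reaction energy in electronic energy between the separate, relaxed molecules of the two sides at ωB97M-V/def2-TZVP//B3LYP-D3(BJ)/def2-SVP in the gas phase that comes to 20.6 kcal/mol. How high is the pass between them? On the geometries optimised at B3LYP-D3(BJ)/def2-SVP, the saddle point's and those of the minima on both sides, the barrier in electronic energy above the reactant at its lowest located minimum in the gas phase comes to 23.5 kcal/mol at B3LYP-D3(BJ)/def2-SVP, 25.8 kcal/mol at B3LYP/6-31G(d), 28.4 kcal/mol at B3LYP-D3(BJ)/def2-TZVP, 31.2 kcal/mol at PBE0-D3(BJ)/def2-SVP and 38.5 kcal/mol at ωB97M-V/def2-TZVP. The blind forecast of 31.0 kcal/mol for the barrier in electronic energy above the reactant at its lowest located minimum at ωB97M-V/def2-TZVP//B3LYP-D3(BJ)/def2-SVP in the gas phase came out 7.5 kcal/mol too low.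

And what becomes of the barrier once a continuum surrounds the molecule? Going from the gas phase to the SMD (solvation model based on density) continuum model of acetonitrile at B3LYP-D3(BJ)/def2-SVP, in electronic energy, moves the barrier, counted from the reactant at its lowest located minimum, by 0.8 kcal/mol, which counts as about the same. Going from the gas phase to the SMD (solvation model based on density) continuum model of toluene at B3LYP-D3(BJ)/def2-SVP, in electronic energy, moves the barrier, counted from the reactant at its lowest located minimum, by 0.5 kcal/mol, which counts as about the same.

From the energies we go to the geometry of the saddle point, and we take the carbon-sulfur bonds one at a time. At the carbon that carries the methyl group, the optimised structures have C8-S1 measuring 1.85 Å at the reactant end of the path and C8-S1 measuring 2.16 Å at the transition state. The forecast of 2.50 Å for C8-S1 came out 0.34 Å too long. At the methylene end of the ring, the path offers C4-S1 measuring 1.84 Å at the reactant end of the path and C4-S1 measuring 2.51 Å at the transition state. The forecast of 2.30 Å for C4-S1 came out 0.21 Å too short. Setting the two side by side on the board, C8-S1 at the transition state, 2.16 Å, is shorter than C4-S1, 2.51 Å.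

Next we want the electrons' view of the same point. The charges are IAO charges and the bond orders are of Wiberg's kind, in the IAO basis, at B3LYP-D3(BJ)/def2-SVP. On sulfur we read 1.90 e on S1 at the reactant end of the path and then 1.49 e on S1 at the transition state. The methyl-bearing carbon has -0.28 e on C8 at the reactant end of the path and then -0.20 e on C8 at the transition state. The methylene carbon has -0.44 e on C4 at the reactant end of the path and then -0.29 e on C4 at the transition state. Within the carbon frame the saddle point has a C8-C5 bond order of 1.23, a C6-C4 bond order of 1.48 and a C5-C6 bond order of 1.40. The two bonds to sulfur stand at a C8-S1 bond order of 0.44 and a C4-S1 bond order of 0.25.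

How far has each of these two bonds come, then? C8-S1 stands at 43% of its change in bond order, and C4-S1 stands at 67% of its change in bond order. At the transition state, C4-S1 is further along than C8-S1. The path runs in one stage, and along the path C8-S1 lags behind C4-S1. The saddle point has a synchronicity of 0.78 at the transition state. On average the two breaking bonds stand at 55% of their change in bond order at the transition state. The blind forecast that the transition state would be central holds: the transition state is central.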